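What sits on the reacting atoms? The step as drawn is `C[C:3](=[O:9])[O:4][C@:8](C)(C(=O)Nc1ccc([N+](=O)[O-])cc1C(F)(F)F)[CH2:7][S@+]([O-])c1ccccn1>>[OH:9][C:3](C)=[O:4].C/[C:8](C(=O)Nc1ccc([N+](=O)[O-])cc1C(F)(F)F)=[CH:7]/[S@+]([O-])c1ccccn1`. The reaction is a loss of acetic acid from an acetate. C8 bears a methyl group, the acetate oxygen O4 and an amide carbonyl, whose nitrogen carries a benzene ring with a nitro group and a trifluoromethyl group. C7, next to C8, bears a sulfinyl group with a pyridyl ring on sulfur, and it carries H7 and one further hydrogen.

What has to change? O9-H7 forms, while C7-H7 and O4-C8 break. In the acetate unit, C3-O9 becomes single and C3-O4 becomes double. C8-C7 becomes double.

What could be reasoned from the structures alone? The forecaster reasoned that O4-C8 would stretch strongly and leave cationic character at C8. The forecaster judged that a tertiary C8 should help that charge. It expected the amide carbonyl on C8 to resist positive charge. The forecaster argued that the sulfinyl group on C7 should make H7 more acidic, and that the pyridyl ring should add further pull. This should give somewhat less carbon-oxygen cleavage than in a simple tertiary acetate. The forecaster concluded that C7-H7 should be clearly stretched and that O4-C8 should be largely broken. The forecaster reasoned that the cationic centre should raise the barrier and that the acidified hydrogen should lower it.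

None of this can be taken on trust, and only a calculation can test it. Both energies and geometries were computed with a neural network potential named OrbMol v2. The potential was trained to match ωB97M-V in def2-TZVPD. Every electronic energy includes a correction from a small network taught on related steps at the potential's target DFT level. The measure is gas-phase free energy (298 K, 1 atm, Grimme's treatment of low modes), from the minimum at the start of the path. In addition, the bond orders are Wiberg values, computed with GFN2-xTB.

What are the reference distances? The reactant has an O4-C8 separation of 1.44 Å at the start of the path and C7-H7 measuring 1.09 Å in the path's first minimum. And at the transition state? The saddle point shows 1.25 Å for O9-H7 and 1.99 Å for O4-C8 and 1.34 Å for C7-H7. On O4-C8, the forecast of 2.25 Å for O4-C8 was 0.26 Å too long. The guess of 1.32 Å for C7-H7 lay 0.02 Å too short.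

How much bonding do those distances carry? The two breaking bonds have a bond order of 0.32 for O4-C8 and a bond order of 0.43 for C7-H7. The forming bond has a bond order of 0.40 for O9-H7. What about the acetate carbon and the new double bond? At C3 the computation shows a bond order of 1.42 for C3-O9 and a bond order of 1.44 for C3-O4. Between the two carbons stands a bond order of 1.33 for C8-C7.

How high is the barrier? The calculation returns a 41.2 kcal/mol barrier. As for that height, the blind forecast of 38.0 kcal/mol for the barrier proved 3.2 kcal/mol too low. And what of the products? The step comes with an energy of reaction of 4.4 kcal/mol between the two end minima, where the products remain together as one complex. The barrier belongs to a single starting conformer. The drawing leaves out a hydrogen bond from the former H7 to an oxygen, present at the end. The drawing leaves out a hydrogen bond from a hydrogen on nitrogen to O4, present at all three points. Thermal terms were taken from the potential without the correction.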